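The forecaster could see the two drawn molecules, the product, the list of bonds that change, and the method that would be used. It could see no energy, no distance and no bond order from the calculation. What the drawings show is this: partner A is `[H]/N=N/[C:9]([NH2:1])=[C:4]=O`, which bears N1, H1, C4 and C9, and partner B is `[NH:6]=[C:5](N)N`, which bears C5 and N6. The whole step, with labels on the reacting atoms, is `N[C:5](N)=[NH:6].[H]/N=N/[C:9](=[C:4]=O)[NH2:1]>>[H]/N=N/[C:9]([C:4](=O)[C:5](N)(N)[NH2:6])=[N:1]\[H]`.

Reading the drawings alone, C5-C4 forms. H1 changes hands as well: N1-H1 breaks and N6-H1 forms. The atoms H1, N1, C9, C4, C5 and N6 are linked in a closed chain once the two molecules meet, so the reacting atoms make a ring of six at the transition state. In the product C5 carries three amino groups and sits next to the carbonyl carbon C4, while N1 is left as an imine nitrogen on C9, and C4-C9 and C5-N6 have dropped from double to single bonds.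

The forecaster reasoned that the match of the two carbons was awkward. It thought that C4 was hungry for electrons, and it thought that C5 was of the same kind. In the forecaster's view the push of partner B lived on its nitrogens. The forecaster concluded that the help would have to come from the move of H1 to a basic nitrogen and from the new double bond at C9. From that it expected a barrier above that of an ordinary addition to such a cumulated carbon. For the geometry it expected the carbon-carbon contact to be partway closed. The hydrogen was pictured as roughly midway between its two nitrogens, so N1-H1 should be stretched only in part. The forecaster judged that the product would lie moderately below the reactants, and with all coordinates partway along it guessed a central transition state.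

Now to the optimised saddle point, beginning with the distances. A word on its identity comes from the vibrations: it has a single imaginary frequency of 328i cm-1. For the new carbon-carbon contact the structure shows C5-C4 measuring 2.23 Å at the transition state, against C5-C4 measuring 1.55 Å at the product end of the path. On this distance, the blind forecast of 2.00 Å for C5-C4 at the transition state came out 0.23 Å too short. The next question is where H1 sits. The bond it leaves starts with N1-H1 measuring 1.04 Å at the reactant end of the path, and at the saddle point the calculation finds N1-H1 measuring 1.81 Å at the transition state. The forecast of 1.25 Å for N1-H1 came out 0.56 Å too short. Seen from both nitrogens, N6-H1 at the transition state, 1.06 Å, is shorter than N1-H1, 1.81 Å.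

How far has each bond come? A convention is needed here: by bond order is meant the Wiberg bond order in the IAO basis, by charge the IAO charge, at B3LYP-D3(BJ)/def2-SVP. For the hydrogen's old bond, N1-H1 has covered 86% of the way to its product bond order at the transition state, and for its new one, N6-H1 has covered 83% of the way to its product bond order. For the carbon-carbon bond, C5-C4 has covered 28% of the way to its product bond order. Over the set, the three forming and breaking bonds have made 66% of their change in bond order on average. As to the place of the saddle point on the path, the blind forecast that the transition state would be central does not hold: the transition state is late.

The motion at the top of the path can be split among the same bonds: C5-C4 makes up 68% of the stretching of the three forming and breaking bonds in the imaginary mode, while N1-H1 makes up 30% of the stretching of the three forming and breaking bonds in the imaginary mode. As for the sequence, along the path C5-C4 lags behind N1-H1, and the path runs in one stage. Electrons move between the molecules too: partner B has given up 0.27 e of charge at the transition state.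

What does it cost to bring the two molecules into this arrangement? For the energies, barriers are counted from the separated molecules; unless something else is named they are given in electronic energy, in the gas phase, at ωB97M-V/def2-TZVP//B3LYP-D3(BJ)/def2-SVP. Splitting the climb into parts, the 107.1 kcal/mol of electronic energy to distort partner A, the 16.1 kcal/mol of electronic energy to distort partner B and the electronic interaction energy of -104.7 kcal/mol between them add up to the barrier of 18.5 kcal/mol in electronic energy above the separated molecules at B3LYP-D3(BJ)/def2-SVP in the gas phase. That figure belongs to the method used for the geometries. With the same structures and the other methods, the M06-2X result is a barrier of 30.0 kcal/mol in electronic energy above the separated molecules at M06-2X/def2-TZVP//B3LYP-D3(BJ)/def2-SVP in the gas phase. The reference method returns a barrier of 30.0 kcal/mol in electronic energy above the separated molecules at ωB97M-V/def2-TZVP//B3LYP-D3(BJ)/def2-SVP in the gas phase. For the height of the climb, the blind forecast of 36.0 kcal/mol for the barrier in electronic energy above the separated molecules at ωB97M-V/def2-TZVP//B3LYP-D3(BJ)/def2-SVP in the gas phase came out 6.0 kcal/mol too high.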